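`Cl[C:9]([CH:1]=[CH2:2])=[CH2:6].C[C:7]([N+](=O)[O-])=[CH2:5]`

Two new carbon-carbon bonds have to be made here: C2-C7 forms and C6-C5 forms. No bond is broken outright. The diene `Cl[C:9]([CH:1]=[CH2:2])=[CH2:6]` carries chlorine on C9, and its two methylene ends are C2 and C6. The alkene `C[C:7]([N+](=O)[O-])=[CH2:5]` carries a methyl group and a nitro group on C7, while C5 is a plain methylene end. As the structures are drawn, C2-C1 drops to a single bond, C9-C6 drops to a single bond and C7-C5 drops to a single bond. C1-C9 rises to a double bond. What comes out is `C[C@@:7]1([N+](=O)[O-])[CH2:2][CH:1]=[C:9](Cl)[CH2:6][CH2:5]1`, a cyclohexene with chlorine on the ring double bond and with methyl and nitro on the same ring carbon.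

At the saddle point the reacting atoms form a ring of six atoms, and the approach is endo. The geometries of that saddle point and of the minima on both sides were optimised at B3LYP-D3(BJ)/def2-SVP in the gas phase; every other level is a single point on those same structures.

How high is the climb from the two separate molecules? How much energy is set free once the ring is closed? And how does each answer depend on the level that is asked?

A word on conventions comes before any number: energies are given in electronic energy at B3LYP-D3(BJ)/def2-SVP in the gas phase, unless something else is named, and a barrier is counted from the separated molecules. At the geometry's own level the calculation finds a 10.0 kcal/mol barrier in electronic energy above the separated molecules at B3LYP-D3(BJ)/def2-SVP in the gas phase. For the whole step it gives a -49.7 kcal/mol reaction energy in electronic energy between the separate, relaxed molecules of the two sides at B3LYP-D3(BJ)/def2-SVP in the gas phase.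

Next comes the second level with the same basis set. Here the saddle point stands at an 8.6 kcal/mol barrier in electronic energy above the separated molecules at PBE0-D3(BJ)/def2-SVP//B3LYP-D3(BJ)/def2-SVP in the gas phase. Against the starting level, in electronic energy in the gas phase, the change from B3LYP-D3(BJ)/def2-SVP to PBE0-D3(BJ)/def2-SVP//B3LYP-D3(BJ)/def2-SVP lowers the barrier, counted from the separated molecules, by 1.5 kcal/mol. The ring closure comes out as a -59.7 kcal/mol reaction energy in electronic energy between the separate, relaxed molecules of the two sides at PBE0-D3(BJ)/def2-SVP//B3LYP-D3(BJ)/def2-SVP in the gas phase.

Then come the two levels with the other basis set. One of them yields an 18.0 kcal/mol barrier in electronic energy above the separated molecules at ωB97X-D/def2-TZVP//B3LYP-D3(BJ)/def2-SVP in the gas phase. As for the shift, in electronic energy in the gas phase, the change from B3LYP-D3(BJ)/def2-SVP to ωB97X-D/def2-TZVP//B3LYP-D3(BJ)/def2-SVP raises the barrier, counted from the separated molecules, by 8.0 kcal/mol. Its value for the step as a whole is a -50.0 kcal/mol reaction energy in electronic energy between the separate, relaxed molecules of the two sides at ωB97X-D/def2-TZVP//B3LYP-D3(BJ)/def2-SVP in the gas phase.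

The remaining level returns a 17.5 kcal/mol barrier in electronic energy above the separated molecules at ωB97M-V/def2-TZVP//B3LYP-D3(BJ)/def2-SVP in the gas phase. Set beside the geometry's own level, in electronic energy in the gas phase, the change from B3LYP-D3(BJ)/def2-SVP to ωB97M-V/def2-TZVP//B3LYP-D3(BJ)/def2-SVP raises the barrier, counted from the separated molecules, by 7.4 kcal/mol. For the closed ring against the two starting molecules, the same single points give a -50.7 kcal/mol reaction energy in electronic energy between the separate, relaxed molecules of the two sides at ωB97M-V/def2-TZVP//B3LYP-D3(BJ)/def2-SVP in the gas phase.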